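`CC(C)[C:4]#[N+:7][N-:2][C:3](C)=[O:5]`

An isopropyl group sits on C4 and a methyl group on C3 in the reaction drawn as `CC(C)[C:4]#[N+:7][N-:2][C:3](C)=[O:5]>>CC(C)[c:4]1[o:5][c:3](C)[n:2][n:7]1`. As drawn, from left to right, this step is a ring closure of an N-acyl nitrile imine to a 1,3,4-oxadiazole.

What lies between these two carbons in the reactant? The chain runs C4, N7, N2, C3, and ends in O5. C4 is triple-bonded to N7, which carries the positive formal charge. N2 carries the negative formal charge and is singly bonded to C3. C3 is double-bonded to O5.

Which bonds change? One bond forms: C4-O5 joins the oxygen to the carbon that bears the isopropyl group. C3-O5 drops to a single bond. N2-C3 rises to a double bond. C4-N7 goes from triple to double.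

What does the product hold? It carries no formal charge. Its ring has five atoms, two of them nitrogen.

Barriers are told in electronic energy, at B3LYP-D3(BJ)/def2-SVP; barriers are heights above the reactant at its lowest located minimum; no structure was relaxed in a solvent model: each such model acts on the gas-phase geometries as they are. From the gas phase to a conductor-like polarizable continuum model of acetonitrile this step's barrier goes from 5.6 kcal/mol to 6.8 kcal/mol; that makes a shift of +1.2 kcal/mol. Across the 134 steps counted in this class, a median shift of +1.5 kcal/mol is found, and a span of +0.6 kcal/mol to +1.9 kcal/mol for eight of ten; this step is one of the counted; it lies within that span. Where a further step of this class comes in, the class's rule gives that step's barrier in the conductor-like model of acetonitrile as the one in the gas phase plus 1.5 kcal/mol; the margin on that is 0.9 kcal/mol, the farthest that the span runs from its median; such a margin leaves the continuum model's own error aside; the margin of this class is larger than half of its median shift (0.9 kcal/mol against 1.5 kcal/mol): in eight of ten counted steps the barrier shifts the same way, by +0.6 kcal/mol at one end and +1.9 kcal/mol at the other. With this step's own numbers the rule reads 5.6 kcal/mol plus 1.5 kcal/mol, or 7.1 kcal/mol; the barrier computed in the conductor-like model of acetonitrile is 6.8 kcal/mol, a distance of 0.3 kcal/mol, inside the margin; the barrier in the gas phase, left as it is, lies 1.2 kcal/mol from the value computed in the conductor-like model of acetonitrile.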